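In the nitro compound `[O:9]=[N+:5]([O-:2])C(F)(F)F`, N5 carries a trifluoromethyl group along with the two oxygens O2 and O9. In the acrylate `[CH2:6]=[CH:4]C(=O)OC`, C4 bears the methyl ester and C6 is the bare methylene end of the double bond. Two bonds form, O2-C4 and O9-C6. C6-C4 and N5-O9 drop to single bonds. That gives `COC(=O)[C@H:4]1[CH2:6][O:9][N:5](C(F)(F)F)[O:2]1`, a five-membered ring running C4, O2, N5, O9, C6, with the ester on C4 and the trifluoromethyl group on N5. The transition state is exo, with the ester carbonyl s-cis to the C6-C4 double bond, and its reacting atoms form a ring of five atoms.

The forecaster reasoned that the nitro group would be a reluctant three-atom partner. It thought that bending the nitrogen and giving up the shared charge on the two oxygens would cost dearly. The trifluoromethyl group should make the nitrogen slightly keener to react. The ester should leave the alkene electron-poor as well, and that poor electronic match should push the barrier up. For the overall energy, the forecaster argued that two new single bonds would replace two pi bonds. It reasoned that the lost delocalisation of the nitro group and the supposedly weak oxygen-carbon bonds in the ring would eat into the gain, but it was mistaken about those bonds: the ring's weak bonds are the nitrogen-oxygen ones.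

How high is the climb, then? Barriers are counted from the separated molecules; unless something else is named they are given in electronic energy, in the gas phase, at ωB97M-V/def2-TZVP//B3LYP-D3(BJ)/def2-SVP. This saddle point has a barrier in electronic energy above the separated molecules at ωB97M-V/def2-TZVP//B3LYP-D3(BJ)/def2-SVP in the gas phase that comes to 21.4 kcal/mol. The blind forecast of 27.0 kcal/mol for the barrier in electronic energy above the separated molecules at ωB97M-V/def2-TZVP//B3LYP-D3(BJ)/def2-SVP in the gas phase was 5.6 kcal/mol too high. Over the whole step, from the two molecules to the ring, the calculation finds a -18.0 kcal/mol reaction energy in electronic energy between the separate, relaxed molecules of the two sides at ωB97M-V/def2-TZVP//B3LYP-D3(BJ)/def2-SVP in the gas phase. The blind forecast of -11.0 kcal/mol for the reaction energy in electronic energy between the separate, relaxed molecules of the two sides at ωB97M-V/def2-TZVP//B3LYP-D3(BJ)/def2-SVP in the gas phase was 7.0 kcal/mol too high.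

A second starting point is open for the count. The same saddle point shows a barrier in electronic energy above the complex of the two partners at ωB97M-V/def2-TZVP//B3LYP-D3(BJ)/def2-SVP in the gas phase that comes to 25.1 kcal/mol. On the spacing of the two starting points, counted from the complex of the two partners the barrier in electronic energy at B3LYP-D3(BJ)/def2-SVP in the gas phase is 5.6 kcal/mol higher than counted from the separated molecules. The depth of the complex is no sharp number here: in a double-zeta basis close partners borrow each other's basis functions, and that lowers both the complex and the transition state by a few kcal/mol against the separated molecules.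

Next comes the choice of method, the one thing varied from here on. Across the methods, on the geometries optimised at B3LYP-D3(BJ)/def2-SVP, the saddle point's and those of the minima on both sides, the barrier in electronic energy above the separated molecules in the gas phase comes to 15.7 kcal/mol at B3LYP-D3(BJ)/def2-SVP, 16.1 kcal/mol at M06-2X/6-31G(d), 15.9 kcal/mol at PBE0-D3(BJ)/def2-SVP, 19.2 kcal/mol at PBE0-D3(BJ)/def2-TZVP and 21.4 kcal/mol at ωB97M-V/def2-TZVP. Going through them one at a time, set against B3LYP-D3(BJ)/def2-SVP, M06-2X/6-31G(d)//B3LYP-D3(BJ)/def2-SVP moves the barrier, counted from the separated molecules, by 0.4 kcal/mol, which counts as about the same, both in electronic energy in the gas phase. Next, set against B3LYP-D3(BJ)/def2-SVP, PBE0-D3(BJ)/def2-SVP//B3LYP-D3(BJ)/def2-SVP moves the barrier, counted from the separated molecules, by 0.1 kcal/mol, which counts as about the same, both in electronic energy in the gas phase. Finally, set against B3LYP-D3(BJ)/def2-SVP, PBE0-D3(BJ)/def2-TZVP//B3LYP-D3(BJ)/def2-SVP raises the barrier, counted from the separated molecules, by 3.4 kcal/mol, both in electronic energy in the gas phase.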